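In `C[Si](C)(C)C[C:2](/[CH:5]=[N:6]/C)=[N+:8]=[N-:4]>>C[Si](C)(C)C[c:2]1[cH:5][n:6](C)[n:4][n:8]1` the bond that has to be made is N6-N4, and no bond has to be broken outright. The step drawn here, read from left to right, is a ring closure of an alpha-diazoimine to a 1,2,3-triazole. N6-N4 joins the nitrogen of an imine to the terminal nitrogen of a diazo group, and these two groups are linked through C5-C2 in an open-chain reactant. In the reactant C2 is the diazo carbon, N8 the inner diazo nitrogen with a formal positive charge, N4 the terminal one with a formal negative charge, C5 the imine carbon and N6 the imine nitrogen. The product is a neutral triazole, a five-membered ring of two carbon atoms and three adjacent nitrogen atoms. The formal charges on N8 and N4 are gone there. The new bond gives N4 two bonded neighbours in place of one, and N6 three in place of two. In one valence drawing of the product, with the ring's double bonds placed, C5-C2, a single bond in the reactant, gains double-bond character, and N6-C5 and C2-N8, double bonds in the reactant, drop to single bonds. N6 carries a methyl group, and C2 carries a trimethylsilylmethyl group. Both reaction energies are differences between the reactant and the product, each at its lowest located minimum, product side less reactant side; the geometries, the harmonic frequencies and the energies all come from one level, B3LYP-D3(BJ)/def2-SVP in the gas phase; throughout this class one molecule becomes another; each species counts as an ideal gas at 1 atm, 298.15 K. The electronic reaction energy of this step, -22.8 kcal/mol, becomes -20.8 kcal/mol in free energy: the correction amounts to +2.0 kcal/mol. The entropy term alone comes to +0.7 kcal/mol: as many molecules leave as entered, and what changes is mostly vibration; zero-point energy and thermal enthalpy make up the other +1.3 kcal/mol of the correction. Across all classes, over 14,077 computed steps in which one molecule becomes another (none larger than 26 non-hydrogen atoms), the median correction is 0.0 kcal/mol, four in five from -1.7 kcal/mol to +2.8 kcal/mol; where no class is known, nothing is added to the electronic reaction energy; keep a margin of 2.8 kcal/mol. +3.1 kcal/mol is the median correction of 92 counted steps of this one class; four in five of them lie from +2.3 kcal/mol to +3.7 kcal/mol; this step's own correction lies under that range. With the class known, add 3.1 kcal/mol to a further step's electronic reaction energy to get the one in free energy, with a margin of 0.8 kcal/mol, that range's farthest reach from its median; it is the correction's spread that the margin measures: how accurate the reaction energy is at this level is another matter. This step by the coarser rule: -22.8 kcal/mol unchanged, against -20.8 kcal/mol from the calculation, a gap of 2.0 kcal/mol, inside that rule's margin of 2.8 kcal/mol. With the class's median instead, -22.8 kcal/mol plus 3.1 kcal/mol makes -19.7 kcal/mol, 1.1 kcal/mol away from the computed -20.8 kcal/mol, outside the class's margin of 0.8 kcal/mol; on this step the class's rule is the closer of the two.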